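Let us begin with what stands on the board. We have the diene `C[C:1]([CH:5]=[CH2:3])=[CH2:8]` and its partner `NC(=O)[CH:2]=[CH2:4]`. In the diene, C1 carries a methyl group and is joined to C5 and to the methylene end C8. C5 is joined to the other methylene end, C3. In the partner, C2 carries the primary amide group, and C4 is a plain methylene end.

Now we draw the product, `C[C:1]1=[CH:5][CH2:3][CH2:4][C@H:2](C(N)=O)[CH2:8]1`, and read the changes off it. C3-C4 forms and C8-C2 forms, so a ring of six carbons closes. C5-C1 rises to a double bond. C3-C5 drops to a single bond, and C1-C8 and C4-C2 each drop to a single bond too. The methyl-bearing C1 and the amide-bearing C2 are both attached to C8 in the product. The located saddle point is the exo one, with the diene s-cis and the reacting atoms in a ring of six.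

What do we mean when we ask how high the barrier of this step is? From where do we count, in which kind of energy, and by which method? We fix our convention before any value goes on the board: what follows is electronic energy at ωB97M-V/def2-TZVP on geometries from B3LYP-D3(BJ)/def2-SVP in the gas phase wherever nothing else is named, with each barrier counted from the separated molecules.

For this saddle point we then write down a barrier in electronic energy above the separated molecules at ωB97M-V/def2-TZVP//B3LYP-D3(BJ)/def2-SVP in the gas phase that comes to 18.4 kcal/mol.

What do the other methods make of the very same geometries? Side by side, with the saddle point and the minima on both sides kept as optimised at B3LYP-D3(BJ)/def2-SVP, the barrier in electronic energy above the separated molecules in the gas phase comes to 11.8 kcal/mol at B3LYP-D3(BJ)/def2-SVP, 20.0 kcal/mol at B3LYP/6-31G(d), 12.2 kcal/mol at PBE0-D3(BJ)/def2-TZVP, 15.7 kcal/mol at ωB97X-D/def2-SVP and 18.4 kcal/mol at ωB97M-V/def2-TZVP.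

We go on to the shifts, one at a time. Set against B3LYP-D3(BJ)/def2-SVP, B3LYP/6-31G(d)//B3LYP-D3(BJ)/def2-SVP raises the barrier, counted from the separated molecules, by 8.1 kcal/mol, both in electronic energy in the gas phase. Next on the board, set against B3LYP-D3(BJ)/def2-SVP, PBE0-D3(BJ)/def2-TZVP//B3LYP-D3(BJ)/def2-SVP moves the barrier, counted from the separated molecules, by 0.4 kcal/mol, which counts as about the same, both in electronic energy in the gas phase. For the remaining one, set against B3LYP-D3(BJ)/def2-SVP, ωB97X-D/def2-SVP//B3LYP-D3(BJ)/def2-SVP raises the barrier, counted from the separated molecules, by 3.9 kcal/mol, both in electronic energy in the gas phase.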